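Which bonds have to be made and broken in `COC[N:9]=[N+:3]=[N-:8].CCOC[C:5]#[CH:7]>>CCOC[c:5]1[n:9](COC)[n:3][n:8][cH:7]1`? Two bonds form, N9-C5 and N8-C7, and the drawing shows none that breaks.

As drawn, from left to right, this step is a 1,3-dipolar cycloaddition of an azide to an alkyne.

What are the two molecules on the left? `COC[N:9]=[N+:3]=[N-:8]` is methoxymethyl azide, a chain of three nitrogens in which N9 carries the methoxymethyl group, N3 the formal positive charge and N8 the formal negative charge. `[CH:7]#[C:5]COCC` is a terminal alkyne: C5 carries the ethoxymethyl group and C7 carries a hydrogen.

What stands on the right? `CCOC[c:5]1[cH:7][n:8][n:3][n:9]1COC` is a neutral triazole, a ring of five atoms: C5, N9, N3, N8 and C7.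

What becomes of the multiple bonds of the left side? C5-C7, a triple bond in the alkyne, is a ring bond in the triazole. N9-N3 and N3-N8, both drawn double in the azide, are ring bonds as well.

What sits at the ends of the new bonds? N9-C5 joins the nitrogen bearing the methoxymethyl group to the carbon bearing the ethoxymethyl group, and these two groups stand on neighbouring ring atoms. N8-C7 joins a nitrogen that carries no group to the carbon that carries the hydrogen.

Both levels are run on one set of geometries, from B3LYP-D3(BJ)/def2-SVP; by reaction energy is meant the difference between the separate, relaxed molecules of the two sides; the energies are electronic, in the gas phase. This step's reaction energy reads -70.9 kcal/mol at B3LYP/def2-SVP and -78.9 kcal/mol at B3LYP-D3(BJ)/def2-SVP; that is a shift of -8.0 kcal/mol. In this class, with 427 steps counted, shifts run from -8.2 kcal/mol to -5.3 kcal/mol in eight cases of ten, with a median of -6.7 kcal/mol; this step, one of those counted, lies inside that span. With a further step of this class in hand, the reaction energy at B3LYP-D3(BJ)/def2-SVP is estimated as the one at B3LYP/def2-SVP less 6.7 kcal/mol, allowing 1.5 kcal/mol, as far as that span reaches from the median; such a margin covers the move from one level to the other and says nothing of the error left at the second. This step by the rule: -70.9 kcal/mol less 6.7 kcal/mol comes to -77.6 kcal/mol, where B3LYP-D3(BJ)/def2-SVP gives -78.9 kcal/mol, a gap of 1.3 kcal/mol, inside the margin.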